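Let us put the step on the board: `O[C@H]1c2c(CC[N:2](CCC#Cc3cccs3)C1)cc(cc2)OC.CNC([CH2:9][Cl:3])=O>>CNC(=O)[CH2:9][N@@+:2]1(CCC#Cc2cccs2)CCc2cc(OC)ccc2[C@H](O)C1.[Cl-:3]`. In kind, the step is a displacement of halide from an alkyl halide by a tertiary amine.

The forecaster reasoned that two neutral partners would become a charge-separated ion pair. It argued that nothing around that pair would ease the developing charge. The forecaster pictured a late transition state with the bond to chlorine strongly stretched. Several features should lower the barrier all the same. N2 should be a fairly basic amine whose alkyl groups would stabilise the growing positive charge. The amide carbonyl next to C9 should activate that carbon through its low-lying acceptor orbital and its dipole. The hydrogen on the amide nitrogen might lean toward the departing chloride, and the hydroxyl group might offer the emerging anion further help. Against this, the forecaster reasoned that the substituted ring nitrogen would pay some cost at the five-coordinate carbon. It also reasoned that the two partners should be well bound to each other, and that some of this binding would be given up at the transition state. The forecaster judged that these effects would balance out at a single estimate for the barrier. The activated carbon and the contact to chloride should make the transition state slightly less extreme than for an unactivated chloride. The forecaster reasoned that C9-Cl3 would be well stretched, and that N2-C9 would remain clearly longer than in the product.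

Back to what the drawing itself tells us. The substrate brings N2, a ring nitrogen with three carbons attached and no formal charge. The chloroacetamide brings C9, a methylene carbon between Cl3 and the amide carbonyl carbon. On the right N2 bears four carbons and a positive formal charge, and Cl3 stands alone as chloride. N2-C9 forms and C9-Cl3 breaks.

Now we turn to the calculation. A neural network potential named OrbMol v2 supplied both geometries and energies. Let us agree on one thing: the scale is gas-phase electronic energy, from the complex of the two partners, save where noted. For this pair of molecules we arrive at a 31.6 kcal/mol barrier. The blind forecast of 22.0 kcal/mol for the barrier ended up 9.6 kcal/mol too low. A single starting conformer underlies the barrier.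

What do the two changing bonds look like at the transition state? GFN2-xTB supplied charges and Wiberg bond orders. There we read a bond order of 0.39 for N2-C9 at the transition state beside a bond order of 0.46 for C9-Cl3. Between the partners, the substrate has given up charge at the saddle point, and the chloroacetamide has taken up charge at the saddle point.

Now the distances, beginning with the breaking bond. The reactant has C9-Cl3 measuring 1.79 Å at the path's start, and the saddle point has C9-Cl3 of length 2.35 Å in the transition state. The guess of 2.33 Å for C9-Cl3 lay 0.02 Å too short. For the forming bond, the product has N2-C9 of length 1.52 Å at the product end, and the saddle point has N2-C9 measuring 2.00 Å at the saddle. The forecast of 2.02 Å for N2-C9 was 0.02 Å too long. The potential imitates ωB97M-V in def2-TZVPD.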